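The question is which bonds the step below makes and loses at its labelled atoms, and how this step stands within its class. In the reaction `Cl[C:6]#[N+:7][N-:8]c1ccccc1.C[CH:3]=[CH2:9]>>C[C@H:3]1[C:6](Cl)=[N:7][N:8](c2ccccc2)[CH2:9]1`, chlorine sits on C6, a phenyl ring sits on N8, a methyl group sits on C3, and C9 is a methylene end. As drawn, from left to right, this step is a 1,3-dipolar cycloaddition of a nitrile imine to an alkene. Two molecules stand on the left. One, `Cl[C:6]#[N+:7][N-:8]c1ccccc1`, is an open chain of three atoms, C6, N7 and N8, drawn with a carbon-nitrogen triple bond, a formal positive charge on N7 and a formal negative charge on N8. The other, `[CH2:9]=[CH:3]C`, is propene, with one hydrogen on C3 and two on C9. The right side holds one uncharged molecule, `C[C@@H:3]1[CH2:9][N:8](c2ccccc2)[N:7]=[C:6]1Cl`, with a five-membered ring of three carbons and two nitrogens. Two bonds form: C6-C3 and N8-C9. The new bond at C3 puts the methyl-bearing carbon next to the chlorine-bearing carbon, and the new bond at N8 joins the phenyl-bearing nitrogen to the methylene end. C3-C9 drops to a single bond, and the carbon-nitrogen triple bond appears as a double bond in the ring. C3 is drawn as a stereocentre in the product, holding hydrogen, the methyl group, C6 and C9. Each reaction energy is taken between the separate, relaxed molecules of the two sides; both levels are run on one set of geometries, from B3LYP-D3(BJ)/def2-SVP; electronic energies in the gas phase are used throughout. This step's reaction energy is -71.2 kcal/mol at B3LYP-D3(BJ)/def2-SVP and -63.8 kcal/mol at B3LYP-D3(BJ)/def2-TZVP; the shift is +7.4 kcal/mol. Within the class, over 323 counted steps, the shift has a median of +6.8 kcal/mol, eight of ten from +5.8 kcal/mol to +9.1 kcal/mol; this step is among those counted and lies inside that span. For a further step in this class, add 6.8 kcal/mol to its reaction energy at B3LYP-D3(BJ)/def2-SVP to estimate the one at B3LYP-D3(BJ)/def2-TZVP; 2.3 kcal/mol is the margin, as far as that span reaches from the median; it is the shift's spread that the margin measures: how near either level comes to the true value is another matter. On this step: -71.2 kcal/mol plus 6.8 kcal/mol gives -64.4 kcal/mol, against -63.8 kcal/mol at B3LYP-D3(BJ)/def2-TZVP; the difference, 0.6 kcal/mol, is inside the margin. With the geometries unchanged, a better level, ωB97M-V/def2-TZVP, gives this step a reaction energy of -76.4 kcal/mol.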